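I begin where the forecaster began. It saw the structures, the bonds that change, the level and the medium. It saw no number of the calculation. I look at the same drawing. The step is `CN(C)[C:1](=[CH2:8])[CH2:2][S@@:3](C)=[O:4]>>CN(C)[C:1]([CH2:8][O:4][S:3]C)=[CH2:2]`. The step drawn here, read from left to right, is a [2,3]-sigmatropic rearrangement of an allylic sulfoxide or selenoxide (the Mislow-Evans type).

I read the left side. C1 carries the dimethylamino group and a double bond to C8. C1 also carries C2, and C2 carries S3. S3 bears a methyl group and O4.

Now the changes. C8-O4 forms. C2-S3 breaks. C1-C2 rises to a double bond. C8-C1 drops to a single bond. S3-O4 drops to a single bond. C8, C1, C2, S3 and O4 are the reacting atoms, and they form a ring of five atoms at the transition state.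

Next comes the forecaster's line of thought. It pictured a compact ring that should be easy to reach. The forecaster reasoned that the dimethylamino group on C1 should aid the attack of O4 at C8, which is probably mistaken, since that donor makes C8 electron-rich, a poor match for the nucleophilic oxygen. The forecaster inferred a figure for the barrier from those two points. The forecaster reasoned that a sulfoxide should be more stable than a sulfenate ester. It expected the step to be uphill. It expected the transition state to lie on the product side. It pictured C2-S3 as considerably stretched, and it pictured C8-O4 as already fairly short. It concluded that the transition state should be late.

Now I turn to the calculation, and to the two lengths. The optimised saddle point has C8-O4 measuring 2.17 Å at the transition state. The forecast of 1.95 Å for C8-O4 was 0.22 Å too short. The same bond appears as C8-O4 measuring 1.43 Å at the product end of the path. The other bond starts as C2-S3 measuring 1.87 Å at the reactant end of the path. At the saddle point I find C2-S3 measuring 2.53 Å at the transition state. The forecast of 2.35 Å for C2-S3 was 0.18 Å too short.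

Next I want bond orders and charges. The bond orders are of Wiberg's kind, in the IAO basis and the charges are IAO charges, at B3LYP-D3(BJ)/def2-SVP. The saddle point has C8-O4 with a bond order of 0.31 at the transition state and C2-S3 with a bond order of 0.31. Around the ring I find C1-C2 with a bond order of 1.38, C8-C1 with a bond order of 1.40 and S3-O4 with a bond order of 1.18.

Now the charges, atom by atom. For the sulfur I set S3 with a charge of 1.04 e at the reactant end of the path beside S3 with a charge of 0.66 e at the transition state. For the oxygen I set O4 with a charge of -0.87 e at the reactant end of the path beside O4 with a charge of -0.70 e at the transition state. The carbon that takes the oxygen shows C8 with a charge of -0.38 e at the reactant end of the path and then C8 with a charge of -0.23 e at the transition state. The carbon bonded to sulfur in the reactant shows C2 with a charge of -0.38 e at the reactant end of the path and then C2 with a charge of -0.33 e at the transition state.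

How far has each bond come? C8-O4 stands at 32% of its change in bond order. C2-S3 stands at 62% of its change in bond order. The two forming and breaking bonds have made 47% of their change in bond order on average, with a synchronicity of 0.68 at the transition state. The blind forecast that the transition state would be late does not hold: this is a central transition state. As for the sequence, along the path C2-S3 changes before C8-O4. At the transition state, C8-O4 is less advanced than C2-S3. The path has a single stage.

The height of the climb remains. The level is ωB97M-V/def2-TZVP//B3LYP-D3(BJ)/def2-SVP in the gas phase, the energies are given in electronic energy and a barrier is counted from the minimum at the reactant end of the path, unless something else is named. Between the two ends I find a 0.2 kcal/mol reaction energy between the minima at the two ends of the path, in electronic energy at ωB97M-V/def2-TZVP//B3LYP-D3(BJ)/def2-SVP in the gas phase. For the medium I take two cases. At B3LYP-D3(BJ)/def2-SVP, in electronic energy, the SMD (solvation model based on density) continuum model of toluene in place of the gas phase raises the barrier, counted from the reactant at its lowest located minimum, by 1.2 kcal/mol. At B3LYP-D3(BJ)/def2-SVP, in electronic energy, the SMD (solvation model based on density) continuum model of acetonitrile in place of the gas phase raises the barrier, counted from the reactant at its lowest located minimum, by 2.4 kcal/mol. Now the barrier itself, across the levels. One set of structures, the saddle point and the minima on both sides as optimised at B3LYP-D3(BJ)/def2-SVP, gives a barrier in electronic energy above the minimum at the reactant end of the path in the gas phase of 16.4 kcal/mol at B3LYP-D3(BJ)/def2-SVP, 25.7 kcal/mol at M06-2X/6-311+G(d,p), 25.0 kcal/mol at M06-2X/6-31G(d), 26.0 kcal/mol at ωB97X-D/6-311+G(d,p) and 31.7 kcal/mol at ωB97M-V/def2-TZVP. The blind forecast of 20.0 kcal/mol for the barrier in electronic energy above the minimum at the reactant end of the path at ωB97M-V/def2-TZVP//B3LYP-D3(BJ)/def2-SVP in the gas phase was 11.7 kcal/mol too low.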